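The ring: at the saddle point of `[H]/[N:8]=[C:9](\C)N.CN[CH2:5][NH2:2]>>[H]/[N:2]=[CH:5]/NC.C[CH:9](N)[NH2:8]`, six reacting atoms make up the ring, running C9, H5, C5, N2, H2, N8. Reading the drawing around it, two bonds form, C9-H5 and N8-H2, and two break, H5-C5 and H2-N2. C5-N2 rises to a double bond and C9-N8 drops to a single bond. So `CNCN` gives up two hydrogens and `[H]/N=C(\C)N` takes them up, and each side as drawn holds one carbon-nitrogen double bond.

Open questions for these notes: how high is this saddle point, what separates the two sides in energy, and how far do those numbers differ from level to level? The geometries of the saddle point and of the minima on both sides come from B3LYP-D3(BJ)/def2-SVP, and every other level here is a single point on those geometries.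

The level is B3LYP-D3(BJ)/def2-SVP in the gas phase and the energies are given in electronic energy, unless something else is named; a barrier is counted from the separated molecules. Start with the geometry's own level, where the calculation finds a barrier in electronic energy above the separated molecules at B3LYP-D3(BJ)/def2-SVP in the gas phase that comes to 34.3 kcal/mol. Between the two sides of the equation stands a reaction energy in electronic energy between the separate, relaxed molecules of the two sides at B3LYP-D3(BJ)/def2-SVP in the gas phase that comes to 0.2 kcal/mol.

Next, same functional and same basis set, with the dispersion term taken off. On those geometries, the calculation now comes out with a barrier in electronic energy above the separated molecules at B3LYP/def2-SVP//B3LYP-D3(BJ)/def2-SVP in the gas phase that comes to 40.6 kcal/mol. Seen from the other direction, at B3LYP-D3(BJ)/def2-SVP, in electronic energy, the D3(BJ) dispersion term lowers the barrier, counted from the separated molecules, by 6.3 kcal/mol. The two sides are separated here by a reaction energy in electronic energy between the separate, relaxed molecules of the two sides at B3LYP/def2-SVP//B3LYP-D3(BJ)/def2-SVP in the gas phase that comes to 0.2 kcal/mol.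

Then a change of functional and basis set at once, still on the same structures. On the same geometries, the calculation yields a barrier in electronic energy above the separated molecules at M06-2X/def2-TZVP//B3LYP-D3(BJ)/def2-SVP in the gas phase that comes to 43.7 kcal/mol. For the two sides, note a reaction energy in electronic energy between the separate, relaxed molecules of the two sides at M06-2X/def2-TZVP//B3LYP-D3(BJ)/def2-SVP in the gas phase that comes to 0.0 kcal/mol. Against the geometry's own level, going from B3LYP-D3(BJ)/def2-SVP to M06-2X/def2-TZVP//B3LYP-D3(BJ)/def2-SVP, in electronic energy in the gas phase, raises the barrier, counted from the separated molecules, by 9.4 kcal/mol.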